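Start from the drawing: `C[C:8]1=[CH:1][C@@H:5](c2ccncc2)[O:9]1>>C[C:8](/[CH:1]=[CH:5]/c1ccncc1)=[O:9]`. The molecule on the left holds a four-membered ring with one oxygen in it. C8 carries the methyl group and C1 carries one hydrogen. C5 carries one hydrogen and the pyridine ring, attached through the carbon opposite the ring nitrogen. O9 is bonded to C8 and to C5, and C8 and C1 share the ring's double bond. On the right the methyl group still sits on C8, now a carbonyl carbon, and the pyridine ring still sits on C5, now at the end of an open chain. Going across, O9-C5 breaks, O9-C8 rises to a double bond, C1-C5 rises to a double bond, and C8-C1 drops to a single bond.

As drawn, from left to right, this step is a four-electron ring opening of a 2H-oxete.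

How high is the saddle point between these two structures? One saddle point can be quoted as several barriers, so what does each of them count, and from where?

Before any energy: what follows is electronic energy at ωB97M-V/def2-TZVP on geometries from B3LYP-D3(BJ)/def2-SVP in the gas phase wherever nothing else is named, with each barrier counted from the reactant at its lowest located minimum. The calculation gives the step a barrier of 23.8 kcal/mol in electronic energy above the reactant at its lowest located minimum at ωB97M-V/def2-TZVP//B3LYP-D3(BJ)/def2-SVP in the gas phase.

Now the kinds of energy, one at a time. Zero-point energy is the vibrational energy a molecule keeps even at absolute zero. With it in the count, the step has a barrier of 22.4 kcal/mol in electronic energy with zero-point energy above the reactant at its lowest located minimum at ωB97M-V/def2-TZVP//B3LYP-D3(BJ)/def2-SVP in the gas phase. Read as a shift, going from electronic energy to electronic energy with zero-point energy at B3LYP-D3(BJ)/def2-SVP in the gas phase lowers the barrier, counted from the reactant at its lowest located minimum, by 1.4 kcal/mol. Enthalpy comes next, and the step has a barrier of 22.4 kcal/mol in enthalpy above the reactant at its lowest located minimum at ωB97M-V/def2-TZVP//B3LYP-D3(BJ)/def2-SVP in the gas phase. As a shift, going from electronic energy to enthalpy at B3LYP-D3(BJ)/def2-SVP in the gas phase lowers the barrier, counted from the reactant at its lowest located minimum, by 1.4 kcal/mol. Free energy in its harmonic form gives the step a barrier of 22.5 kcal/mol in free energy (harmonic, 1 atm) above the reactant at its lowest located minimum at ωB97M-V/def2-TZVP//B3LYP-D3(BJ)/def2-SVP in the gas phase. Taken as a shift, going from electronic energy to free energy (harmonic, 1 atm) at B3LYP-D3(BJ)/def2-SVP in the gas phase lowers the barrier, counted from the reactant at its lowest located minimum, by 1.3 kcal/mol. Changing the standard state gives a barrier of 22.5 kcal/mol in free energy (harmonic, 1 M) above the reactant at its lowest located minimum at ωB97M-V/def2-TZVP//B3LYP-D3(BJ)/def2-SVP in the gas phase. With the low modes treated differently, the step has a barrier of 22.3 kcal/mol in free energy (low modes after Grimme, 1 atm) above the reactant at its lowest located minimum at ωB97M-V/def2-TZVP//B3LYP-D3(BJ)/def2-SVP in the gas phase. With the standard state changed as well, the step has a barrier of 22.3 kcal/mol in free energy (low modes after Grimme, 1 M) above the reactant at its lowest located minimum at ωB97M-V/def2-TZVP//B3LYP-D3(BJ)/def2-SVP in the gas phase.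

From where is all this counted? The drawing has a single molecule on the left, and the count so far starts from that reactant. The minimum at the reactant end of the path is a starting point of its own, and from there the step has a barrier of 23.8 kcal/mol in electronic energy above the minimum at the reactant end of the path at ωB97M-V/def2-TZVP//B3LYP-D3(BJ)/def2-SVP in the gas phase.

Where does the step lead? The step has a reaction energy in electronic energy between the minima at the two ends of the path at B3LYP-D3(BJ)/def2-SVP in the gas phase that comes to -30.8 kcal/mol. It also has a reaction energy in electronic energy between the minima at the two ends of the path at ωB97M-V/def2-TZVP//B3LYP-D3(BJ)/def2-SVP in the gas phase that comes to -25.9 kcal/mol.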